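`CC/[CH:3]=[N+:7](/C)[O-:8].CCO[C:4]#[CH:9]>>CCO[C:4]1=[CH:9][O:8][N:7](C)[C@H:3]1CC`

`CC/[CH:3]=[N+:7](/C)[O-:8].C1CC1[C:4]#[CH:9]>>CC[C@H:3]1[N:7](C)[O:8][CH:9]=[C:4]1C1CC1`

The two reactions shown share their class: either one, taken from left to right as drawn, is a 1,3-dipolar cycloaddition of a nitrone to an alkyne.

Both members share the nitrone on the left-hand side. In it, C3 carries an ethyl group and a hydrogen and is double-bonded to N7; N7 carries a methyl group and O8, with the positive formal charge on N7 and the negative one on O8. Beside the nitrone stands a terminal alkyne, in which C4 is triple-bonded to C9 and C9 carries a hydrogen. The right-hand side of each reaction is a single molecule, built on a five-membered ring of C3, C4, C9, O8 and N7. Two bonds are new in that ring: C3-C4 forms, and O8-C9 forms. C3-N7 drops to a single bond, and C4-C9, triple on the left, is drawn double on the right. The formal charges on N7 and O8 are gone. The one group changed from member to member stands on C4: the ethoxy member has an ethoxy group, attached through its oxygen, and the cyclopropyl member has a cyclopropyl group, attached through a ring carbon. On both sides of each reaction this group sits directly on C4, an atom whose bonds change: on the left on an alkyne carbon, on the right on a ring atom bonded to C3 and C9.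

Structures are not part of the comparison: reactants and products are those optimised at B3LYP-D3(BJ)/def2-SVP for both levels; one definition serves both members: right-hand side less left-hand side, taken between the separate, relaxed molecules of the two sides; a difference of 1.0 kcal/mol or less is too close to call; above that, the lower reaction energy is the more negative or less positive one; what is compared throughout is the electronic reaction energy in the gas phase. The ethoxy member has a reaction energy of -52.6 kcal/mol at B3LYP-D3(BJ)/def2-SVP, the cyclopropyl member one of -47.4 kcal/mol: a difference of 5.2 kcal/mol, and the ethoxy member lies lower. At B3LYP-D3(BJ)/def2-TZVP the ethoxy member shows a reaction energy of -45.2 kcal/mol, the cyclopropyl member one of -39.6 kcal/mol; the difference comes to 5.6 kcal/mol, and the lower value belongs to the ethoxy member. Run the cyclopropyl member's reaction forwards and the ethoxy member's backwards, on paper: the energy of that exchange is the cyclopropyl member's reaction energy less the ethoxy member's. The shifts from B3LYP-D3(BJ)/def2-SVP to B3LYP-D3(BJ)/def2-TZVP are +7.4 kcal/mol (the ethoxy member) and +7.8 kcal/mol (the cyclopropyl member); the difference was +5.2 kcal/mol and becomes +5.6 kcal/mol: a change of 0.4 kcal/mol. In this class, where 482 pairs of 461 reactions are counted, a pair's difference changes by a median of 0.6 kcal/mol, against 7.5 kcal/mol for a reaction energy alone, both as sizes; in eight pairs out of ten the change is 1.1 kcal/mol or less; a lower member is named at B3LYP-D3(BJ)/def2-SVP in 315 pairs; at B3LYP-D3(BJ)/def2-TZVP that member stays lower in 285, gives way in none, and the call is too close in 30; this pair was itself counted for the class. Looking ahead to the next pair of this class, estimate the difference at B3LYP-D3(BJ)/def2-TZVP by the one at B3LYP-D3(BJ)/def2-SVP; eight times out of ten the two lie within 1.1 kcal/mol; the lower member stays the lower in 285 of 315 pairs that can be ranked; for a single reaction energy the median shift is 7.5 kcal/mol: at least twice a difference's 0.6 kcal/mol; the 1.1 kcal/mol reflects how the differences scatter, not how accurate either level is. This pair: a change of 0.4 kcal/mol in the difference, within the 1.1 kcal/mol that covers eight pairs in ten; and the ethoxy member keeps the lower reaction energy from B3LYP-D3(BJ)/def2-SVP to B3LYP-D3(BJ)/def2-TZVP.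

How often such an estimate holds was counted on some computed cases of the class; for further cases it may hold less often.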